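This case begins at the reactant end of the path, where two partners stand apart, the azomethine ylide `C/[N+:1]([CH2-:3])=[CH:8]/c1ccc(F)cc1` and the alkene `FC(F)(F)[CH:2]=[CH2:7]`. The step as drawn is `C/[N+:1]([CH2-:3])=[CH:8]/c1ccc(F)cc1.FC(F)(F)[CH:2]=[CH2:7]>>C[N:1]1[CH2:3][CH2:7][C@H:2](C(F)(F)F)[C@H:8]1c1ccc(F)cc1`.

As drawn, from left to right, this step is a 1,3-dipolar cycloaddition of an azomethine ylide to an alkene.

In the azomethine ylide, N1 is the middle atom of the dipole. It carries a methyl group and a formal positive charge. It is bonded to C3, a methylene end with a formal negative charge, and doubly bonded to C8, which bears a hydrogen and the fluorophenyl group. In the alkene, C2 bears the trifluoromethyl group and is doubly bonded to C7, a terminal methylene carbon. Two bonds form, C8-C2 and C3-C7. C8-N1 drops to a single bond, and C2-C7 drops to a single bond.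

The drawn product, `C[N:1]1[CH2:3][CH2:7][C@H:2](C(F)(F)F)[C@H:8]1c1ccc(F)cc1`, has a five-membered ring made of N1, C3, C7, C2 and C8, and it carries no formal charges. In that ring C2 and C8 are neighbours, each drawn as a stereocentre, with the trifluoromethyl group on C2 and the fluorophenyl group on C8. C3 and C7 are the two ring methylene carbons.

The transition state examined in this discussion is the endo one, with the trifluoromethyl group as the reference group, and its reacting atoms form a ring of five atoms. The path runs in one stage.

The level is B3LYP-D3(BJ)/def2-SVP in the gas phase, the energies are given in electronic energy and a barrier is counted from the complex of the two partners, unless something else is named. For the bonds, the bond orders are of Wiberg's kind, in the IAO basis and the charges are IAO charges.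

The distances to look at are those between C8 and C2 and between C3 and C7. 3% into the stretch of the path in which the bonds change, the electronic energy at B3LYP-D3(BJ)/def2-SVP in the gas phase stands at 1.0 kcal/mol above the complex of the two partners; C8-C2 is 2.78 Å long (bond order 0.09), C3-C7 is 2.73 Å long (0.12).

Where does the transition state lie? The transition state lies at 25% of the stretch of the path in which the bonds change.

How high does it stand? For the saddle point the calculation finds a barrier of 1.9 kcal/mol above the complex of the two partners, in electronic energy at B3LYP-D3(BJ)/def2-SVP in the gas phase. Beside it stands a barrier of 2.6 kcal/mol above the complex of the two partners, in electronic energy at ωB97M-V/def2-TZVP//B3LYP-D3(BJ)/def2-SVP in the gas phase.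

How far have the two forming bonds come at the saddle point? At the transition state the two forming bonds stand, on average, at 19% of their change in bond order; under 40% counts as early and over 60% as late, so it is early; the per cent of the stretch measures something else, the place on the way.

The atoms to return to are again C8 and C2, and C3 and C7, now at the other side of the stretch. 98% into the stretch of the path in which the bonds change, the electronic energy at B3LYP-D3(BJ)/def2-SVP in the gas phase stands at 42.9 kcal/mol below the complex of the two partners; C8-C2 is 1.75 Å long (bond order 0.86), C3-C7 is 1.57 Å long (0.97). The point at 98% of that stretch is not the path's end: its energy stands 13.4 kcal/mol above the minimum at the product end of the path. The step as drawn has a reaction energy that comes to -56.3 kcal/mol between the minima at the two ends of the path, in electronic energy at B3LYP-D3(BJ)/def2-SVP in the gas phase. For steps of this kind the more reliable ωB97M-V/def2-TZVP puts the reaction energy about 9 kcal/mol lower than B3LYP-D3(BJ)/def2-SVP does, which would make it about -65 kcal/mol for this step.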